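What has to happen to the bonds in `C[c:7]1[n:8][n:2](-c2cccc(-c3ccncc3)c2)[c:9](=O)[o:6]1>>C[C:7]#[N+:8][N-:2]c1cccc(-c2ccncc2)c1.O=[C:9]=[O:6]`, and how does its barrier compare between two kinds of calculation?

Two ring bonds have to be broken, C7-O6 and N2-C9, and two bonds between atoms already joined have to be made multiple, C7-N8 and C9-O6. As drawn, from left to right, this step is a loss of carbon dioxide from a 1,3,4-oxadiazol-2(3H)-one to a nitrile imine.

Start with the reactant as drawn. It has a five-membered ring of C7, N8, N2, C9 and O6, with three heteroatoms: two adjacent nitrogens and one oxygen. C7 stands between N8 and O6 and carries a methyl group. N8 carries no substituent. N2 lies between N8 and C9 and carries a benzene ring. That benzene ring has a pyridine ring as its second substituent, meta to N2, joined through the pyridine carbon para to the pyridine nitrogen. C9 lies between N2 and O6 and bears a carbonyl oxygen outside the ring.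

The two breaking bonds cut the ring into two fragments: C9 with O6 and the carbonyl oxygen, and the chain of C7, N8 and N2 with their substituents. The small fragment is carbon dioxide: C9-O6 rises to a double bond, and C9 now bears two double bonds to oxygen. In the open chain, C7-N8 is drawn as a triple bond, with the methyl group on C7. N8 now bears a formal positive charge, and N2, with its benzene ring, bears a formal negative charge. The benzene and pyridine rings appear unchanged on the product side.

On geometries from B3LYP-D3(BJ)/def2-SVP throughout: electronic energies in the gas phase, with barriers from the reactant at its lowest located minimum. This step's barrier is 58.7 kcal/mol at M06-2X/def2-TZVP and 59.2 kcal/mol at ωB97M-V/def2-TZVP: it moves by +0.5 kcal/mol. Its class, 35 steps computed alike, has a median of +0.7 kcal/mol for that change, with eight of ten from +0.5 kcal/mol to +1.4 kcal/mol: this step lies at the lower edge of that span. Add the class's median to a barrier at M06-2X/def2-TZVP: in eight of ten or more of these steps the sum lay within 0.7 kcal/mol of the barrier at ωB97M-V/def2-TZVP; on a next step of the class allow for as much. On this step itself 58.7 kcal/mol with the median added gives 59.4 kcal/mol, 0.2 kcal/mol from the 59.2 kcal/mol at ωB97M-V/def2-TZVP: within that allowance.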